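Read from the structures as drawn, the reaction is `C[SiH:1](C)[O:7]/[C:4](C(F)(F)F)=[CH:5]\[C:3](c1ccccn1)=[O:9]>>C[SiH:1](C)[O:9]/[C:3](c1ccccn1)=[CH:5]\[C:4](C(F)(F)F)=[O:7]`. As drawn, from left to right, this step is a 1,5-shift of a silyl group between the two oxygens of a silyl enol ether of a 1,3-dicarbonyl compound.

The reactant carries a dimethylsilyl group: Si1 bears two methyl groups and one hydrogen, and its remaining bond runs to O7. O7 sits on C4, which also bears a trifluoromethyl group and is joined by a double bond to C5. C5 has one hydrogen and links C4 to C3. C3 is a carbonyl carbon: it holds O9 by a double bond and bears a pyridine ring, attached through the ring carbon next to the ring nitrogen. As drawn, O7 and C3 stand cis across the double bond between C4 and C5. The five atoms O7, C4, C5, C3 and O9 make up an open chain with an oxygen at each end, and Si1 is attached at one of those ends.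

The bonds to the methyl groups, the hydrogen on silicon, the trifluoromethyl group, the pyridine ring and the hydrogen on C5 are absent from those that change. One bond forms and one breaks at silicon: O9-Si1 forms and O7-Si1 breaks. Along the chain, C3-C5 rises to a double bond, C4-O7 rises to a double bond, O9-C3 drops to a single bond and C5-C4 drops to a single bond. In the product, C3 is an enol carbon bearing the silylated oxygen and the pyridine ring, and C4, with its trifluoromethyl group, is a ketone carbon. As drawn, O9 and C4 stand cis across the new double bond.

Counted from the reactant at its lowest located minimum; in this class one molecule passes through the saddle point; all at B3LYP-D3(BJ)/def2-SVP, geometries and harmonic frequencies too, as an ideal gas at 298.15 K and 1 atm. A Gibbs free energy of activation adds to the electronic barrier the changes in zero-point energy, thermal enthalpy and, times minus the temperature, entropy. In electronic energy 9.3 kcal/mol, in free energy 10.4 kcal/mol: this reaction's correction comes to +1.1 kcal/mol. One molecule keeps its translation and nearly all its rotation: the entropy term alone comes to +1.8 kcal/mol. 106 reactions of the class are counted: their median correction is +1.2 kcal/mol, and four of five run from +0.4 kcal/mol to +2.2 kcal/mol; here it lies inside that range. For a further reaction of the class: its electronic barrier plus 1.2 kcal/mol, margin 1.0 kcal/mol: enough in at least four of five counted reactions. Here: 9.3 kcal/mol plus 1.2 kcal/mol makes 10.5 kcal/mol, against 10.4 kcal/mol computed: 0.1 kcal/mol apart, inside the margin.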